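Student: At the transition state of this step, which oxygen holds the hydroxyl hydrogen?

Tutor: Let us read the structures before we turn to any number. The step as drawn is `c1cc2[C@@](C(=O)Nc2cc1C(F)(F)F)([OH:7])c1cccc(Cl)c1O.c1[n+:4](ccc(N(C)C)c1)[C:3](=O)C.O=C(C(C)C)[O-:1]>>c12c(ccc(C(F)(F)F)c1)[C@@](c1c(O)c(Cl)ccc1)(C(N2)=O)[O:7][C:3](C)=O.CC(C(=O)[OH:1])C.[n:4]1ccc(N(C)C)cc1`. The change drawn is an acyl transfer from an acyl pyridinium ion to an alcohol, with a carboxylate taking the proton.

Begin with the substrate. It has a five-membered ring holding an amide group, and this ring is fused to a benzene ring that bears the trifluoromethyl group. The hydroxyl group, O7 with H7, stands on a ring carbon of the five-membered ring. That same carbon also bears a second benzene ring, which carries a chlorine and another hydroxyl group.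

Now the acetyl dimethylaminopyridinium. Its acetyl carbon, C3, is bonded to the ring nitrogen N4, which bears the formal positive charge. The dimethylamino group stands on the same ring, opposite N4. In the isobutyrate, the formal negative charge stands on O1.

Compare the two sides of the drawing. O7-C3 forms and C3-N4 breaks at the acetyl carbon, while O7-H7 breaks and H7-O1 forms at the hydrogen. In the products, O7 carries the acetyl group, O1 carries the former H7, and N4 is neutral.

So what must we ask of the transition state? How close is O7 to C3? Which oxygen is nearer to H7? How much has C3-N4 changed?

The computed saddle point shows an O7-C3 length of 2.02 Å and H7-O1 at 1.08 Å and C3-N4 at 1.51 Å and O7-H7 at 1.37 Å at the saddle. For comparison, the computation returns O7-H7 measuring 1.02 Å at the path's start and C3-N4 at 1.46 Å at the reactant end. Next come O7-C3 at 1.37 Å at the path's product end and H7-O1 at 0.98 Å at the end of the path.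

Lengths are one measure of a bond, and bond orders are another. Here Wiberg bond orders were taken from GFN2-xTB. Around the hydrogen, H7 shows an H7-O1 bond order of 0.60 at the transition state and an O7-H7 bond order of 0.23. Around the acetyl carbon, C3 shows an O7-C3 bond order of 0.28 and a C3-N4 bond order of 0.84.

How high is the barrier, then? For the energies, gas-phase electronic energy is meant, measured from the path's first minimum; at the reactant end the molecules form a single complex. The origin of energies and coordinates is the neural network potential OrbMol v2. The potential aims to copy ωB97M-V/def2-TZVPD. Every electronic energy includes a correction from a small network taught on related steps at the potential's target DFT level. This step has a barrier that comes to 7.3 kcal/mol. The barrier starts from a single arrangement and conformer of the partners, and a lower one is not ruled out.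

And what is the energy balance of the step? The calculation places it at a reaction energy that comes to -12.5 kcal/mol between the path's two minima, the products staying together as one complex. Zero-point energy is missing from the electronic energies, while a hydrogen moves in this step. At the end of this path the pyridine has left the carbon; a shallow tetrahedral adduct on the way is not ruled out at the reference level.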